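Which bonds have to be made and broken in `N#Cc1ccc([N:8]=[N+:9]=[N-:1])cc1.C[C:4]([N+](=O)[O-])=[CH2:6]>>C[C@:4]1([N+](=O)[O-])[N:8](c2ccc(C#N)cc2)[N:9]=[N:1][CH2:6]1`? Read the labels on both sides and you find two new bonds: N8-C4 forms and N1-C6 forms. Does anything break outright? No. C4-C6 drops to a single bond, and N8-N9 drops to a single bond as well. N9-N1 is drawn as a double bond on both sides of the arrow.

Now look at what carries those labels. On the left you have `N#Cc1ccc([N:8]=[N+:9]=[N-:1])cc1`, an azide on a benzene ring. N8 is the nitrogen bonded to the ring, N9 is the central nitrogen with a formal plus charge, and N1 is the terminal nitrogen with a formal minus charge. A cyano group stands para to N8 on the ring. Beside it you have `[CH2:6]=[C:4](C)[N+](=O)[O-]`, a nitroalkene. C4 bears a methyl group and the nitro group, and C6 is the methylene end, doubly bonded to C4.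

Which end of the azide goes to which carbon? The labels tell you: N8, the nitrogen with the ring on it, goes to C4, and the terminal N1 goes to C6.

And what do you get? You get `C[C@@:4]1([N+](=O)[O-])[CH2:6][N:1]=[N:9][N:8]1c1ccc(C#N)cc1`, a triazoline, with a ring of five atoms as drawn, running C4, N8, N9, N1, C6 and back to C4. N8 holds the cyanophenyl ring, and N9 and N1 share the double bond. The formal charges of the azide are gone, and the nitro group keeps its own. C4 carries four different groups: methyl, nitro, N8 and C6. C6 keeps its two hydrogens.

How many atoms take part in the reacting core? Five: at the saddle point N8, N9, N1, C6 and C4 form a ring of five atoms. How high is the barrier to that saddle point?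

Energies are electronic, at B3LYP-D3(BJ)/def2-SVP; the barrier is counted from the complex of the two partners; each number in a solvent rests on single points at the gas-phase geometries and is set against the gas phase; 0.5 kcal/mol or less counts as about the same. For this step the calculation finds a barrier of 18.9 kcal/mol in the gas phase. In the conductor-like model acetonitrile raises the barrier by 0.6 kcal/mol and toluene raises it by 0.3 kcal/mol: the second counts as about the same as in the gas phase. In SMD acetonitrile lowers the barrier by 0.3 kcal/mol and toluene lowers it by 0.8 kcal/mol: the first counts as about the same as in the gas phase. Between the conductor-like model and SMD the barrier differs most for toluene: by 1.1 kcal/mol, SMD's being the lower. Charges are IAO charges. The labelled atoms are the azide nitrogens N8, N9 and N1 and the alkene carbons C4 and C6: N8-C4 and N1-C6 form, and N8-N9 and C4-C6 drop to single bonds. Signs aside, the labelled atoms bear 0.23 e less charge at the transition state than at the reactant end of the path. Of every 100 steps computed alike whose labelled atoms bear over 0.10 e less charge, signs aside, at the transition state, acetonitrile in the conductor-like model lowers the barrier in 31, leaves it about the same in 36 and raises it in 33: this step is one of the 33 with the higher barrier; in SMD acetonitrile leaves this step's barrier about the same.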